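`[Cu:2]<-1(<-[C:5]2N(C(C)=C(C)N2C)C)([B:4]2OC(C)(C)C(O2)(C)C)<-[CH:1]([C@]2(C)CC[C@@H](C(=C)COC(=O)c3ccncc3)C[C@H]2C(C)=C)=[CH2:3]1`

We begin with what stays put across the step: the methylated nitrogen ring on Cu2, the pinacol ring around B4, the cyclohexane ring with its methyl and isopropenyl groups, and the pyridine ester at the far end of the side chain. Now we write the whole step on the board: `[Cu:2]<-1(<-[C:5]2N(C(C)=C(C)N2C)C)([B:4]2OC(C)(C)C(O2)(C)C)<-[CH:1]([C@]2(C)CC[C@@H](C(=C)COC(=O)c3ccncc3)C[C@H]2C(C)=C)=[CH2:3]1>>[Cu:2](<-[C:5]1N(C(=C(C)N1C)C)C)[C@@H:1]([C@]1([C@H](C(=C)C)C[C@@H](CC1)C(=C)COC(=O)c1ccncc1)C)[CH2:3][B:4]1OC(C(O1)(C)C)(C)C`.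

The change drawn is an insertion of an alkene into a copper-boron bond that leaves copper on the inner carbon.

We read the metal first. The ligands of Cu2 at the start include a tetramethyl imidazolylidene carbene, attached through C5. B4 also sits on Cu2, and the vinyl group on the quaternary ring carbon is held side-on through C1 and C3. In the drawing C3-B4 forms while Cu2-B4 and Cu2-C3 break. At the end of the step, C1 carries Cu2 and the quaternary ring carbon, while C3 is a methylene carrying B4. The direction of addition was fixed by the drawing and not found by the calculation, and the direction that puts Cu2 on C3 is not told here. No other reactive group of the molecule was examined.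

The structures and energies come from OrbMol v2, a neural network potential; OrbMol v2 was fitted to ωB97M-V/def2-TZVPD, and a small network trained at this level on similar steps corrected energies and geometries alike.

The complex was treated as a singlet at all three points. Now we put our questions to the three points. Does Cu2 loosen its hold on B4 on the way up? In the reactant form Cu2-B4 is 2.03 Å, at the saddle point 2.07 Å. Has Cu2 begun to let go of C3 by the top? Cu2-C3 stands at 2.00 Å in the transition structure, against 2.01 Å in the reactant form and 2.88 Å in the product form. Does the alkene stretch as it takes up the new groups? C1-C3 stands at 1.48 Å in the transition structure, against 1.39 Å in the reactant form and 1.57 Å in the product form. Does Cu2 tighten onto C1 as it slides toward its final seat? In the reactant form Cu2-C1 is 2.09 Å, at the transition state 2.00 Å, in the product form 1.97 Å. What does the carbene carbon do meanwhile? Cu2-C5 passes from 1.96 Å through 1.90 Å in the transition structure to 1.93 Å. Where does the new link from C3 to boron settle? C3-B4 is 1.56 Å in the product form. The saddle-point length of C3-B4 is left out, as the method fixes it less well. Then what does the climb cost us, and how far down do we land?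

The measure is gas-phase electronic energy, from the first minimum.

We climb an activation barrier of 12.3 kcal/mol.

The barrier comes from a single initial conformer.

The step ends 24.2 kcal/mol below its start, and from that end we now read 36.5 kcal/mol for the reverse step.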